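`N#Cc1cccc(-c2cccc[c:4]2[N+:8]#[C-:7])c1`

C4-N8 has to break and C4-C7 has to form: keep those two bonds in view as you read the reaction as drawn, `N#Cc1cccc(-c2cccc[c:4]2[N+:8]#[C-:7])c1>>N#Cc1cccc(-c2cccc[c:4]2[C:7]#[N:8])c1`. As drawn, from left to right, this step is a rearrangement of an isocyanide to a nitrile. What are you looking at on the left? A biphenyl: two six-membered benzene rings joined by one carbon-carbon single bond. Take the ring that holds C4. C4 is the ring carbon directly next to the carbon that carries the link between the rings, so the reacting group stands ortho to that link. The other four carbons of this ring each carry a hydrogen, and C4 carries none. What sits on C4? N8 is bound to C4, and C7 is bound to N8 by a triple bond. N8 therefore has two neighbours, and C7, at the end of the chain, has one. Where are the charges as drawn? N8 bears a formal plus charge and C7 a formal minus charge, and the molecule as a whole is neutral. And the second ring? It carries a cyano group meta to the link between the rings, and none of the bonds of that group is among those that change. Count the atoms on each side of the arrow and you find one molecule on the left, one on the right, and the same set of atoms in both. What is new in the product? The bond C4-C7 forms, C4-N8 breaks, and C4 now bears C7; C7 holds both C4 and N8, N8 stands at the end of the chain with its triple bond to C7, and neither atom carries a formal charge. In this class one molecule passes through the saddle point; level, geometries and harmonic frequencies: B3LYP-D3(BJ)/def2-SVP, gas phase; both barriers count from the reactant at its lowest located minimum. The energy that vibrations keep at absolute zero, the zero-point energy, differs between starting point and saddle point: that difference is added. The barrier goes from 42.1 kcal/mol in electronic energy to 40.5 kcal/mol with zero-point energy: by -1.6 kcal/mol. Over 192 counted reactions of the class: a median of -1.6 kcal/mol, -1.8 kcal/mol to -1.6 kcal/mol for four in five. A margin of 0.2 kcal/mol around the electronic barrier less 1.6 kcal/mol took in at least four in five of these reactions: keep it for a further reaction. For this reaction the median correction gives 40.5 kcal/mol, the computed barrier 40.5 kcal/mol: a gap of 0.0 kcal/mol, inside the margin.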